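`c1ccc([N-:9][N+:6]#[CH:8])cc1.FC(F)(F)C[C:4]#[CH:1]`

The ring of atoms in which the bonds change has five members, N9, N6, C8, C1 and C4, and the step that closes it is drawn as `c1ccc([N-:9][N+:6]#[CH:8])cc1.FC(F)(F)C[C:4]#[CH:1]>>FC(F)(F)C[c:4]1[n:9](-c2ccccc2)[n:6][cH:8][cH:1]1`. The step drawn here, read from left to right, is a 1,3-dipolar cycloaddition of a nitrile imine to an alkyne.

The nitrile imine supplies the chain of N9, N6 and C8, and the two ends of that chain are the atoms that take up new bonds. N9 carries a phenyl group and the formal negative charge, N6 carries the formal positive charge, and C8 carries one hydrogen. C8-N6 is drawn as a triple bond. The alkyne, `[CH:1]#[C:4]CC(F)(F)F`, supplies C1 and C4, joined by a triple bond of their own. Its two carbons differ in what they carry: C1 bears one hydrogen, and C4 bears a methylene group with a trifluoromethyl group on it.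

The product side holds one neutral molecule, the pyrazole `FC(F)(F)C[c:4]1[cH:1][cH:8][n:6][n:9]1-c1ccccc1`. Two bonds are new in it. C8-C1 forms between the two carbons that carry hydrogen, and N9-C4 forms between the nitrogen with the phenyl group and the alkyne carbon with the methylene group. The phenyl group and the fluorinated side chain therefore stand on neighbouring ring atoms. No pair of atoms loses its bond outright. In a localised drawing of the ring, C8-N6 drops to a double bond and C1-C4 drops to a double bond, and the formal charges on N9 and N6 are gone.

Each reaction energy is the difference between the separate, relaxed molecules of the two sides: what the product side has, less what the reactant side has; the geometries, the harmonic frequencies and the energies all come from one level, B3LYP-D3(BJ)/def2-SVP in the gas phase; in this class two molecules become one; each species counts as an ideal gas at 1 atm, 298.15 K. This step's reaction energy is -109.5 kcal/mol in electronic energy and -89.0 kcal/mol in free energy: a correction of +20.5 kcal/mol. Two molecules end as one, so free motion has turned into vibration: the entropy term alone comes to +15.4 kcal/mol; the rest of the correction, +5.1 kcal/mol, is zero-point energy and thermal enthalpy. Over all 22,021 computed steps in which two molecules become one, whatever their class, none larger than 28 non-hydrogen atoms, the median of the corrections is +18.1 kcal/mol and four in five fall between +16.1 kcal/mol and +19.7 kcal/mol; so a step of no known class is estimated by its electronic reaction energy plus 18.1 kcal/mol, with 2.0 kcal/mol as the margin. The margin is too narrow for some kinds of joining, though, whose correction is only about 15 kcal/mol. In this one class 384 steps are counted: median correction +20.0 kcal/mol, four fifths of them between +18.5 kcal/mol and +21.5 kcal/mol; this step's own correction lies inside that range. For a further step of the class: add 20.0 kcal/mol to its electronic reaction energy to obtain the one in free energy; margin 1.5 kcal/mol, that range's farthest reach from its median; neither margin says how accurate a reaction energy is at this level: each measures the spread of the correction. On this step the coarser rule gives -91.4 kcal/mol against -89.0 kcal/mol computed: 2.4 kcal/mol apart, outside the coarser rule's margin of 2.0 kcal/mol. By the class's rule the estimate is -109.5 kcal/mol plus 20.0 kcal/mol, or -89.5 kcal/mol: a gap of 0.5 kcal/mol to the computed -89.0 kcal/mol, inside that rule's margin of 1.5 kcal/mol; of the two the class's rule lands nearer.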